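The groups on and next to the reacting atoms can be read off the drawing: `CO[c:6]1[cH:2][cH:5]c(=O)o[cH:7]1.C[C:3]#[C:1]C(F)(F)F>>CO[C:6]1=[CH:2][C@H:5]2C(=O)O[C@@H:7]1[C:3](C)=[C:1]2C(F)(F)F`. The step drawn here, read from left to right, is a Diels-Alder reaction of a 2-pyrone with an alkyne.

The pyrone `CO[c:6]1[cH:2][cH:5]c(=O)o[cH:7]1` is a six-membered ring of five carbons and one oxygen. Its reacting atoms are C5 and C7, each of which carries a hydrogen. C5 is bonded to the carbonyl carbon, and C7 is bonded to the ring oxygen. The remaining two ring carbons link C5 to C7: C2 carries a hydrogen, and C6 carries the methoxy group. C6 is bonded directly to C7, which places the methoxy group next to that reacting atom. The alkyne `C[C:3]#[C:1]C(F)(F)F` has two reacting carbons, neither with a hydrogen: C3 bears a methyl group and C1 bears a trifluoromethyl group.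

Two bonds form, C5-C1 and C7-C3. The carbon next to the carbonyl carbon is joined to the carbon that bears the trifluoromethyl group, and the carbon next to the ring oxygen is joined to the carbon that bears the methyl group. In the former pyrone ring, C5-C2 drops to a single bond and C6-C7 drops to a single bond, while C2-C6 rises to a double bond. C1-C3, triple in the alkyne, is double in the product. The product `CO[C:6]1=[CH:2][C@H:5]2C(=O)O[C@@H:7]1[C:3](C)=[C:1]2C(F)(F)F` is a bicycle with C5 and C7 as bridgeheads, linked by three bridges of two atoms each: C2 and C6, C1 and C3, and the carbonyl carbon with the ring oxygen. Both bridgeheads are drawn as stereocentres.

A barrier is counted from the separated molecules; no structure was relaxed in a solvent model: each such model acts on the gas-phase geometries as they are; the barriers told here are electronic energies, all at B3LYP-D3(BJ)/def2-SVP. This step's barrier stands at 15.7 kcal/mol in the gas phase and at 15.9 kcal/mol in a conductor-like polarizable continuum model of toluene; the shift with the change of medium is +0.2 kcal/mol. Among the steps counted for the class, 389 in all, the shifts centre on a median of +0.7 kcal/mol, with eight of ten inside +0.3 kcal/mol to +1.2 kcal/mol; this step, itself counted, lies below that span. With a further step of the class in view, to get the barrier in the conductor-like model of toluene, add 0.7 kcal/mol to the one in the gas phase, the margin being 0.5 kcal/mol, the span's greatest distance from the median; the margin takes up the spread of the shift: how near a continuum model comes to a real solvent is another matter; more than half of the median shift is margin here (0.5 kcal/mol of 0.7 kcal/mol): the direction carries to a further step, the size much less so. With this step's own numbers the rule reads 15.7 kcal/mol plus 0.7 kcal/mol, or 16.4 kcal/mol; in the conductor-like model of toluene the calculation finds 15.9 kcal/mol, and that leaves 0.5 kcal/mol, inside the margin; the barrier in the gas phase, left as it is, lies 0.2 kcal/mol from the value computed in the conductor-like model of toluene: nearer than the rule's estimate; the margin goes by the span's longer side, so a step past the end that lies nearer the median may still be inside it.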